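`Br[C:2]([CH:7]=[CH2:1])=[CH2:6].CO/[CH:4]=[CH:5]/C#N`

The ring in which the bonds change has six atoms, C1, C7, C2, C6, C5 and C4, and the step as drawn shows how they come to be joined: `Br[C:2]([CH:7]=[CH2:1])=[CH2:6].CO/[CH:4]=[CH:5]/C#N>>CO[C@H:4]1[CH2:1][CH:7]=[C:2](Br)[CH2:6][C@@H:5]1C#N`. The step drawn here, read from left to right, is a Diels-Alder reaction. Two bonds form, C1-C4 and C6-C5. C7-C2 rises to a double bond, while C1-C7, C2-C6 and C4-C5 each drop to a single bond. The transition state is endo, with the cyano group as the reference group.

A careful reader has questions before accepting any height for this saddle point. How high does it stand? In which kind of energy is that height given? From which zero is it counted?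

The terms come first: unless the sentence names something else, read every energy as electronic energy at ωB97M-V/def2-TZVP on geometries from B3LYP-D3(BJ)/def2-SVP in the gas phase and every barrier as measured from the separated molecules. Read that way, the saddle point carries a 26.0 kcal/mol barrier at ωB97M-V/def2-TZVP//B3LYP-D3(BJ)/def2-SVP in the gas phase, in electronic energy, above the separated molecules. What does zero-point energy do to that figure? The calculation arrives at a 27.0 kcal/mol barrier at ωB97M-V/def2-TZVP//B3LYP-D3(BJ)/def2-SVP in the gas phase, in electronic energy with zero-point energy, above the separated molecules. And enthalpy? The computed figure is a 26.4 kcal/mol barrier at ωB97M-V/def2-TZVP//B3LYP-D3(BJ)/def2-SVP in the gas phase, in enthalpy, above the separated molecules.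

The next kind needs a definition. The free energy of activation is the free-energy difference between the transition state and the starting state, taken at a stated standard state. For this step, the optimised structures lead to a 39.8 kcal/mol barrier at ωB97M-V/def2-TZVP//B3LYP-D3(BJ)/def2-SVP in the gas phase, in free energy (harmonic, 1 atm), above the separated molecules. Does the treatment of the low modes matter? Their correction brings a 40.6 kcal/mol barrier at ωB97M-V/def2-TZVP//B3LYP-D3(BJ)/def2-SVP in the gas phase, in free energy (low modes after Grimme, 1 atm), above the separated molecules. And the standard state? Changing it gives a 37.9 kcal/mol barrier at ωB97M-V/def2-TZVP//B3LYP-D3(BJ)/def2-SVP in the gas phase, in free energy (harmonic, 1 M), above the separated molecules. Beside that stands a 38.7 kcal/mol barrier at ωB97M-V/def2-TZVP//B3LYP-D3(BJ)/def2-SVP in the gas phase, in free energy (low modes after Grimme, 1 M), above the separated molecules.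

One question remains open: the zero. A second starting point brings a 25.7 kcal/mol barrier at ωB97M-V/def2-TZVP//B3LYP-D3(BJ)/def2-SVP in the gas phase, in electronic energy, above the complex of the two partners. Its free-energy counterpart is a 31.0 kcal/mol barrier at ωB97M-V/def2-TZVP//B3LYP-D3(BJ)/def2-SVP in the gas phase, in free energy (harmonic, 1 atm), above the complex of the two partners, and the low-mode correction leads to a 29.2 kcal/mol barrier at ωB97M-V/def2-TZVP//B3LYP-D3(BJ)/def2-SVP in the gas phase, in free energy (low modes after Grimme, 1 atm), above the complex of the two partners.

How far apart do the two zeros lie at the level of the geometries? In the calculation, the barrier in electronic energy at B3LYP-D3(BJ)/def2-SVP in the gas phase counted from the complex of the two partners and that counted from the separated molecules lie 0.5 kcal/mol apart, which counts as about the same. The depth of the complex is no sharp number here: in a double-zeta basis close partners borrow each other's basis functions, and that lowers both the complex and the transition state by a few kcal/mol against the separated molecules.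

Where does the step lead? The path shows a reaction energy of -42.2 kcal/mol at ωB97M-V/def2-TZVP//B3LYP-D3(BJ)/def2-SVP in the gas phase, in electronic energy, between the minima at the two ends of the path. The step has a reaction energy of -38.9 kcal/mol at B3LYP-D3(BJ)/def2-SVP in the gas phase, in electronic energy, between the minima at the two ends of the path.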